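`COC(=O)O[C:9]1=[CH:6][C@H:4](C)[O:5][C:1](=O)[CH2:8]1`

What has to happen at C8-C1 and C4-O5 in `COC(=O)O[C:9]1=[CH:6][C@H:4](C)[O:5][C:1](=O)[CH2:8]1>>COC(=O)O[C:9](/[CH:6]=[CH:4]\C)=[CH2:8].O=[C:1]=[O:5]`? As drawn, from left to right, this step is a retro-hetero-Diels-Alder loss of carbon dioxide from a 3,6-dihydro-2-pyranone to a diene.

What are the molecules? The reactant `COC(=O)O[C:9]1=[CH:6][C@H:4](C)[O:5][C:1](=O)[CH2:8]1` is a six-membered ring. Its ring atoms run C9, C6, C4, O5, C1, C8. The products are the open-chain diene `C=C(/C=C\C)OC(=O)OC` and carbon dioxide `O=[C:1]=[O:5]`, which holds C1 and O5.

Which bonds are made and broken? C8-C1 breaks, and C4-O5 breaks. No bond forms between atoms that were apart in the reactant.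

Which of the remaining bonds change as drawn? C8-C9 rises to a double bond, C6-C4 rises to a double bond, and O5-C1 rises to a double bond. C9-C6 drops to a single bond.

What sits at the reacting atoms? C4 carries a methyl group and one hydrogen and is a stereocentre in the reactant. In the diene, that methyl group and C9 stand cis across C6-C4. C9 carries the oxygen of the methyl carbonate group. C8 is a ring methylene in the reactant and the methylene end of the diene.

The geometries are those optimised in the gas phase, and a solvent model enters by single-point energies on them; the level is B3LYP-D3(BJ)/def2-SVP throughout, and the kind of energy is electronic; as its zero a barrier has the reactant at its lowest located minimum. This step has a barrier of 40.9 kcal/mol in the gas phase and one of 39.2 kcal/mol in a conductor-like polarizable continuum model of toluene, and the shift is -1.7 kcal/mol. In the class as counted, 493 steps, the same change of medium shifts the barrier by -1.2 kcal/mol in the median, and by -2.2 kcal/mol to -0.4 kcal/mol in eight of ten; this step belongs to those counted and lies within that span. Should a further step of the class come up, the barrier in the conductor-like model of toluene is estimated as the one in the gas phase less 1.2 kcal/mol; the margin on that is 1.0 kcal/mol, the farthest that the span runs from its median; what the margin covers is the shift's spread among the counted steps, not a model's error; the margin of this class is larger than half of its median shift (1.0 kcal/mol against 1.2 kcal/mol): in eight of ten counted steps the barrier shifts the same way, by -2.2 kcal/mol at one end and -0.4 kcal/mol at the other. With this step's own numbers the rule reads 40.9 kcal/mol less 1.2 kcal/mol, or 39.7 kcal/mol, beside 39.2 kcal/mol computed in the conductor-like model of toluene; the gap, 0.5 kcal/mol, lies inside the margin; the barrier in the gas phase, left as it is, lies 1.7 kcal/mol from the value computed in the conductor-like model of toluene.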